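`C=CC[N:7]=[N+:6]=[N-:8].Fc1ccccc1[C:1]#[CH:5]`

Which groups sit on the reacting atoms? The azide carries an allyl group on N7, and its far end, N8, carries none. The alkyne carries an ortho-fluorophenyl ring on C1 and a hydrogen on C5. The reaction as drawn is `C=CC[N:7]=[N+:6]=[N-:8].Fc1ccccc1[C:1]#[CH:5]>>C=CC[n:7]1[n:6][n:8][cH:5][c:1]1-c1ccccc1F`.

As drawn, from left to right, this step is a 1,3-dipolar cycloaddition of an azide to an alkyne.

Two bonds form, N7-C1 and N8-C5. The new ring has five atoms, and the aryl ring on C1 stands next to the allyl group on N7.

How high should the barrier be? The forecaster reasoned that the fluorophenyl group would lower the alkyne orbitals slightly and help the azide donate. The forecaster argued that contact between the aryl ring and the allyl chain would work against the approach. It judged the allyl group to be a plain alkyl substituent. It expected the contact to add a little to the barrier.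

What should the step release? The forecaster expected a large release of energy because two pi bonds would be traded for two sigma bonds. It thought conjugation between the phenyl ring and the new ring would add some stabilisation.

Now the calculation: what follows is electronic energy at ωB97M-V/def2-TZVP on geometries from B3LYP-D3(BJ)/def2-SVP in the gas phase, with each barrier counted from the separated molecules, wherever nothing else is named. The climb to the saddle point comes to a barrier of 18.5 kcal/mol above the separated molecules, in electronic energy at ωB97M-V/def2-TZVP//B3LYP-D3(BJ)/def2-SVP in the gas phase. On the height of this climb, the blind forecast of 26.0 kcal/mol for the barrier in electronic energy above the separated molecules at ωB97M-V/def2-TZVP//B3LYP-D3(BJ)/def2-SVP in the gas phase came out 7.5 kcal/mol too high.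

What does the kind of energy do to that figure? Next in line comes a barrier of 19.1 kcal/mol above the separated molecules, in electronic energy with zero-point energy at ωB97M-V/def2-TZVP//B3LYP-D3(BJ)/def2-SVP in the gas phase. Enthalpy gives a barrier of 18.8 kcal/mol above the separated molecules, in enthalpy at ωB97M-V/def2-TZVP//B3LYP-D3(BJ)/def2-SVP in the gas phase. The free energy comes out as a barrier of 31.6 kcal/mol above the separated molecules, in free energy (harmonic, 1 atm) at ωB97M-V/def2-TZVP//B3LYP-D3(BJ)/def2-SVP in the gas phase.

The treatment of low modes after Grimme gives each vibration an entropy between that of a harmonic oscillator and that of a free rotor, closer to the rotor the softer the vibration, while zero-point energy and enthalpy stay harmonic. That treatment yields a barrier of 32.8 kcal/mol above the separated molecules, in free energy (low modes after Grimme, 1 atm) at ωB97M-V/def2-TZVP//B3LYP-D3(BJ)/def2-SVP in the gas phase.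

The standard state is the remaining choice. The harmonic treatment then stands at a barrier of 29.7 kcal/mol above the separated molecules, in free energy (harmonic, 1 M) at ωB97M-V/def2-TZVP//B3LYP-D3(BJ)/def2-SVP in the gas phase. The Grimme treatment stands at a barrier of 30.9 kcal/mol above the separated molecules, in free energy (low modes after Grimme, 1 M) at ωB97M-V/def2-TZVP//B3LYP-D3(BJ)/def2-SVP in the gas phase.

From where is the climb counted? The two partners also form a complex, and that gives a second zero. From it the calculation finds a barrier of 23.1 kcal/mol above the complex of the two partners, in electronic energy at ωB97M-V/def2-TZVP//B3LYP-D3(BJ)/def2-SVP in the gas phase. The same zero yields a barrier of 24.3 kcal/mol above the complex of the two partners, in free energy (low modes after Grimme, 1 M) at ωB97M-V/def2-TZVP//B3LYP-D3(BJ)/def2-SVP in the gas phase.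

Where does the step lead? The step comes to a -69.7 kcal/mol reaction energy between the minima at the two ends of the path, in electronic energy at ωB97M-V/def2-TZVP//B3LYP-D3(BJ)/def2-SVP in the gas phase. A second value is a -67.1 kcal/mol reaction energy between the minima at the two ends of the path, in electronic energy at B3LYP-D3(BJ)/def2-SVP in the gas phase. A third value is a -75.3 kcal/mol reaction energy between the separate, relaxed molecules of the two sides, in electronic energy at ωB97M-V/def2-TZVP//B3LYP-D3(BJ)/def2-SVP in the gas phase.

The blind forecast of -57.0 kcal/mol for the reaction energy in electronic energy between the separate, relaxed molecules of the two sides at ωB97M-V/def2-TZVP//B3LYP-D3(BJ)/def2-SVP in the gas phase came out 18.3 kcal/mol too high.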